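I start by drawing the diene and seeing what hangs on each carbon. Here is the first one, `FC(F)(F)[C:4]([CH:6]=[CH2:9])=[CH2:2]`. C2 and C9 are the two bare methylene ends, C6 carries one hydrogen, and C4 carries the trifluoromethyl group. The other partner is `Brc1ccc(C[CH:3]=[O:1])cc1`. That is an aldehyde with C3 as the carbonyl carbon and O1 as its oxygen, and C3 also carries a methylene group that leads to a para-bromophenyl ring. The aldehyde stays the same in all four reactions, and so does the diene skeleton.

Put the two partners side by side and the reaction reads `FC(F)(F)[C:4]([CH:6]=[CH2:9])=[CH2:2].Brc1ccc(C[CH:3]=[O:1])cc1>>FC(F)(F)[C:4]1=[CH:6][CH2:9][C@H:3](Cc2ccc(Br)cc2)[O:1][CH2:2]1`. Two bonds form: C9-C3 and C2-O1. In the drawing, C6-C4 rises to a double bond, while C9-C6, C4-C2 and C3-O1 each drop to a single bond. The product, `FC(F)(F)[C:4]1=[CH:6][CH2:9][C@H:3](Cc2ccc(Br)cc2)[O:1][CH2:2]1`, is a six-membered ring of O1, C2, C4, C6, C9 and C3.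

In all four members the reacting atoms make a ring of six atoms at the transition state.

The one thing I change is the group on C4. The bromo member is `[CH2:9]=[CH:6][C:4](=[CH2:2])Br`, the methyl member is `[CH2:9]=[CH:6][C:4](=[CH2:2])C` and the formyl member is `[CH2:9]=[CH:6][C:4](=[CH2:2])C=O`. C4 makes no new bond itself, but it stands directly next to C2, one of the two diene ends that do. From C4 to the other end, C9, the path runs through C6. The group therefore sits closer to the new carbon-oxygen bond than to the new carbon-carbon bond as drawn.

The four groups sort out by the atom that touches C4. Three of them attach through carbon and one through bromine. Among the three carbon groups, the methyl and trifluoromethyl groups each have a carbon with three single-bonded atoms on it, hydrogens in one and fluorines in the other. The formyl group has a carbon double-bonded to oxygen.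

What would someone guess from these drawings alone? The forecaster reasoned that the aldehyde would be the electron-poor partner and the diene would supply the electrons. It reasoned that the barrier should depend on how hard the group on C4 would push density into the diene or pull it out. A mild donor like the methyl group should give the lowest barrier. The forecaster thought that bromine would withdraw density but give some back through its lone pairs, and that it would come second. The formyl group was expected to drain the diene and to stand clearly above bromo. The forecaster judged that the trifluoromethyl group would sit slightly above formyl at the top, because it would have no lone pair or pi system to give anything back.

Now the energies. In the calculation, unless something else is named, an energy here is an electronic energy at ωB97M-V/def2-TZVP on geometries from B3LYP-D3(BJ)/def2-SVP in the gas phase and a barrier is counted from the separated molecules. The members are compared by their exo transition states, and the endo ones are left out.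

The blind forecast that the barriers would rise in the order the methyl member, the bromo member, the formyl member and the trifluoromethyl member does not hold: in rising order of the barrier in electronic energy above the separated molecules at ωB97M-V/def2-TZVP//B3LYP-D3(BJ)/def2-SVP in the gas phase: the formyl member, 20.5 kcal/mol; the trifluoromethyl member, 22.6 kcal/mol; the bromo member, 25.4 kcal/mol, and the methyl member, 25.8 kcal/mol, about the same.

Across the series the calculation has a range of 5.3 kcal/mol between the lowest and the highest value of the barrier in electronic energy above the separated molecules at ωB97M-V/def2-TZVP//B3LYP-D3(BJ)/def2-SVP in the gas phase in the series. Beside it stands a range of 4.6 kcal/mol between the lowest and the highest value of the barrier in electronic energy above the separated molecules at B3LYP-D3(BJ)/def2-SVP in the gas phase in the series.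

A synthetic chemist looks next at what each reaction pays out overall. In rising order of the reaction energy in electronic energy between the separate, relaxed molecules of the two sides at ωB97M-V/def2-TZVP//B3LYP-D3(BJ)/def2-SVP in the gas phase: the formyl member, -32.9 kcal/mol; the trifluoromethyl member, -31.4 kcal/mol; the bromo member, -29.9 kcal/mol, and the methyl member, -29.4 kcal/mol, about the same.

Does the reaction energy go along with the barrier here?

Among the four members, in every pair that differs in both, the lower barrier in electronic energy above the separated molecules at ωB97M-V/def2-TZVP//B3LYP-D3(BJ)/def2-SVP in the gas phase goes with the lower reaction energy between the separate, relaxed molecules of the two sides.

The next quantity is the length of the forming C9-C3 bond at the transition state. The optimised structures have a C9-C3 distance of 2.09 Å at the transition state of the trifluoromethyl member and a C9-C3 distance of 2.06 Å at the transition state of the bromo member. Beside those stand a C9-C3 distance of 2.05 Å at the transition state of the methyl member and a C9-C3 distance of 2.11 Å at the transition state of the formyl member.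

And the C9-C3 distance, does it go along with the barrier?

Among the four members, in every pair that differs in both, the lower barrier in electronic energy above the separated molecules at ωB97M-V/def2-TZVP//B3LYP-D3(BJ)/def2-SVP in the gas phase goes with the longer C9-C3 distance at the transition state; in two further pairs the barrier differs though that distance does not.

The two new bonds come next, seen through their electrons. By bond order is meant the Wiberg bond order in the IAO basis, by charge the IAO charge, at B3LYP-D3(BJ)/def2-SVP.

How far have the new bonds come in each structure? On average the two forming bonds stand at 41% of their change in bond order at the transition state of the trifluoromethyl member, and on average the two forming bonds stand at 42% of their change in bond order at the transition state of the bromo member. For the remaining pair, on average the two forming bonds stand at 41% of their change in bond order at the transition state of the methyl member, and on average the two forming bonds stand at 41% of their change in bond order at the transition state of the formyl member. The transition state is central in all four members.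

C2 is the reacting atom right beside the varied group, so its charge is worth a look. The optimised structures put -0.11 e on C2 at the transition state of the trifluoromethyl member and -0.13 e on C2 at the transition state of the bromo member. The remaining pair has -0.13 e on C2 at the transition state of the methyl member and -0.10 e on C2 at the transition state of the formyl member.

How evenly do C9-C3 and C2-O1 form? The calculation assigns a synchronicity of 0.92 at the transition state of the trifluoromethyl member and a synchronicity of 0.90 at the transition state of the bromo member. Beside them stand a synchronicity of 0.86 at the transition state of the methyl member and a synchronicity of 0.97 at the transition state of the formyl member. At the transition state of the formyl member, C9-C3 and C2-O1 are about equally far along.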